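`CC[N:3]=[N+:1]=[N-:5].COC(=O)CC[C:4]#[CH:7]>>CC[n:3]1[n:1][n:5][cH:7][c:4]1CCC(=O)OC`

`CC[N:3]=[N+:1]=[N-:5].c1cncc(C[C:4]#[CH:7])c1>>CC[n:3]1[n:1][n:5][cH:7][c:4]1Cc1cccnc1`

Taken from left to right as drawn, the one reaction is a 1,3-dipolar cycloaddition of an azide to an alkyne and so is the other.

The (methoxycarbonyl)methyl member and the 3-pyridyl member start from the same azide, ethyl azide, with the ethyl group on N3, N1 in the middle of the nitrogen chain and N5 at its end. Each member also has a terminal alkyne as partner, with C4 triple-bonded to C7, a hydrogen on C7 and a methylene carbon on C4. On the left-hand side of each member stand these two separate molecules. On the right-hand side stands one molecule, built around a five-membered ring of N3, N1, N5, C7 and C4. The right-hand side has two bonds that the left-hand side lacks: N3-C4 and N5-C7. Nothing is drawn as broken: N3-N1, N1-N5 and C4-C7 remain as ring bonds. The triple bond of the alkyne and the formal charges on N1 and N5 are gone. The one changed group hangs on the methylene carbon: a (methoxycarbonyl)methyl group in the first member, a 3-pyridyl group in the second. On both sides it stands one carbon removed from C4, the alkyne carbon on the left and the ring carbon bonded to N3 on the right.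

Lower means more negative or less positive, and a lower member is named only where the two differ by more than 1.0 kcal/mol; the same structures, those optimised at B3LYP-D3(BJ)/def2-SVP, are used at both levels; both reaction energies are defined alike: the difference between the separate, relaxed molecules of the two sides, with the left-hand side subtracted; the reaction energies compared are electronic ones, for the gas phase.

At M06-2X/def2-TZVP, -72.7 kcal/mol is computed as the reaction energy of the (methoxycarbonyl)methyl member, -74.6 kcal/mol as that of the 3-pyridyl member; the difference comes to 1.9 kcal/mol, and the lower value belongs to the 3-pyridyl member.

At ωB97M-V/def2-TZVP the (methoxycarbonyl)methyl member shows a reaction energy of -76.5 kcal/mol, the 3-pyridyl member one of -77.9 kcal/mol; the two differ by 1.4 kcal/mol, with the 3-pyridyl member the lower.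

Run the 3-pyridyl member's reaction forwards and the (methoxycarbonyl)methyl member's backwards, on paper: the energy of that exchange is the 3-pyridyl member's reaction energy less the (methoxycarbonyl)methyl member's.

The step from M06-2X/def2-TZVP to ωB97M-V/def2-TZVP changes the reaction energy of the (methoxycarbonyl)methyl member by -3.8 kcal/mol and that of the 3-pyridyl member by -3.3 kcal/mol; the difference between the two changes by 0.5 kcal/mol, from -1.9 kcal/mol to -1.4 kcal/mol.

In this class, where 420 pairs of 327 reactions are counted, 0.2 kcal/mol is the median size of a difference's change, 3.4 kcal/mol that of a reaction energy's shift; in eight pairs out of ten the change is 0.4 kcal/mol or less; for the 291 pairs that can be ranked at M06-2X/def2-TZVP, the ranking at ωB97M-V/def2-TZVP is the same in 268, reversed in none and too close to call in 23; this pair is part of that count.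

Given a further pair from this class, take the difference at ωB97M-V/def2-TZVP to be its value at M06-2X/def2-TZVP: within 0.4 kcal/mol of that value eight times out of ten; in 268 of the 291 ranked pairs the lower member stays the same; for a single reaction energy the median shift is 3.4 kcal/mol, two times the difference's 0.2 kcal/mol or more; what is measured is the change of level, not the error of either level.

Carried over unchanged, this pair's difference would be off by 0.5 kcal/mol, outside the 0.4 kcal/mol allowed; the ranking is the same both times: the 3-pyridyl member lies lower at M06-2X/def2-TZVP and at ωB97M-V/def2-TZVP.

How often such an estimate holds was counted on some computed cases of the class; for further cases it may hold less often.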